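I start at the sulfur. In `COCS(=O)(=O)[N:8]=[S@:3](C)[C:1](C)(C)[CH3:5]`, S3 carries a methyl group, a tert-butyl group bonded through C1, and a double bond to N8. N8 bears a sulfonyl group, and that sulfonyl group carries a methoxymethyl group. C5 is one of the three methyl carbons on C1, and H5 sits on C5. So the hydrogen on C5 and the nitrogen on S3 stand in the same molecule, with C1 and S3 between them.

Here is the whole step: `COCS(=O)(=O)[N:8]=[S@:3](C)[C:1](C)(C)[CH3:5]>>COCS(=O)(=O)[NH:8][S:3]C.C[C:1](C)=[CH2:5]`.

As drawn, from left to right, this step is a syn elimination of a sulfilimine over five centres, the nitrogen taking the beta hydrogen, giving an alkene and a sulfenamide.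

Now I read the changes off the drawing. H5-N8 forms. H5-C5 breaks. C1-S3 breaks. C5-C1 rises to a double bond, and S3-N8 drops to a single bond. One molecule goes in and two come out.

What is open? How high is the saddle point of this step? How far does that number differ from level to level? Does the reaction energy keep its sign at every level?

I fix the structures now. The saddle point and the minima on both sides were optimised at B3LYP-D3(BJ)/def2-SVP, and every other level is a single point on those geometries.

The setting, unless another is named: electronic energy, B3LYP-D3(BJ)/def2-SVP, the gas phase, with a barrier measured from the reactant at its lowest located minimum.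

I begin with the saddle point, where the calculation gives a barrier of 19.4 kcal/mol at B3LYP-D3(BJ)/def2-SVP in the gas phase, in electronic energy, above the reactant at its lowest located minimum. Next on my list stands a barrier of 22.3 kcal/mol at PBE0-D3(BJ)/def2-SVP//B3LYP-D3(BJ)/def2-SVP in the gas phase, in electronic energy, above the reactant at its lowest located minimum. Then comes a barrier of 27.0 kcal/mol at M06-2X/6-311+G(d,p)//B3LYP-D3(BJ)/def2-SVP in the gas phase, in electronic energy, above the reactant at its lowest located minimum. The same structures yield a barrier of 25.7 kcal/mol at ωB97X-D/6-311+G(d,p)//B3LYP-D3(BJ)/def2-SVP in the gas phase, in electronic energy, above the reactant at its lowest located minimum. I close this list with a barrier of 30.4 kcal/mol at ωB97X-D/def2-TZVP//B3LYP-D3(BJ)/def2-SVP in the gas phase, in electronic energy, above the reactant at its lowest located minimum.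

Now I turn to the two ends of the step. I begin with a 0.3 kcal/mol reaction energy at B3LYP-D3(BJ)/def2-SVP in the gas phase, in electronic energy, between the separate, relaxed molecules of the two sides. Next I note a 4.7 kcal/mol reaction energy at PBE0-D3(BJ)/def2-SVP//B3LYP-D3(BJ)/def2-SVP in the gas phase, in electronic energy, between the separate, relaxed molecules of the two sides. The calculation then has a 0.1 kcal/mol reaction energy at M06-2X/6-311+G(d,p)//B3LYP-D3(BJ)/def2-SVP in the gas phase, in electronic energy, between the separate, relaxed molecules of the two sides. After that I write down a -1.1 kcal/mol reaction energy at ωB97X-D/6-311+G(d,p)//B3LYP-D3(BJ)/def2-SVP in the gas phase, in electronic energy, between the separate, relaxed molecules of the two sides. My last entry here is a 3.7 kcal/mol reaction energy at ωB97X-D/def2-TZVP//B3LYP-D3(BJ)/def2-SVP in the gas phase, in electronic energy, between the separate, relaxed molecules of the two sides.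

Back to the saddle point. I set each level against the geometry's own, in the same order.

Going from B3LYP-D3(BJ)/def2-SVP to PBE0-D3(BJ)/def2-SVP//B3LYP-D3(BJ)/def2-SVP, in electronic energy in the gas phase, raises the barrier, counted from the reactant at its lowest located minimum, by 2.9 kcal/mol. And the next level? Going from B3LYP-D3(BJ)/def2-SVP to M06-2X/6-311+G(d,p)//B3LYP-D3(BJ)/def2-SVP, in electronic energy in the gas phase, raises the barrier, counted from the reactant at its lowest located minimum, by 7.6 kcal/mol. What of the one after it? Going from B3LYP-D3(BJ)/def2-SVP to ωB97X-D/6-311+G(d,p)//B3LYP-D3(BJ)/def2-SVP, in electronic energy in the gas phase, raises the barrier, counted from the reactant at its lowest located minimum, by 6.3 kcal/mol. One level remains. Going from B3LYP-D3(BJ)/def2-SVP to ωB97X-D/def2-TZVP//B3LYP-D3(BJ)/def2-SVP, in electronic energy in the gas phase, raises the barrier, counted from the reactant at its lowest located minimum, by 11.0 kcal/mol.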